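Look at the two molecules as drawn before you think about any energy. The diene `FC(F)(F)[C:2]([CH:6]=[CH2:8])=[CH2:7]` carries a trifluoromethyl group on C2, an inner carbon; its ends C7 and C8 are plain methylene groups. Its partner `O=C1OC[CH:1]=[CH:3]1` is a five-membered lactone, where C3 sits next to the carbonyl carbon and C1 next to the ring methylene that leads to oxygen. What has to happen to reach `O=C1OC[C@H:1]2[CH2:8][CH:6]=[C:2](C(F)(F)F)[CH2:7][C@@H:3]12`? C8-C1 forms and C7-C3 forms. C8-C6, C2-C7 and C1-C3 each drop to a single bond, while C6-C2 rises to a double bond. At the saddle point the reacting atoms form a ring of six atoms, and the approach is exo.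

Now you ask: how high is the barrier? And which number do you mean by that word? You need a convention, and here it is: barriers are counted from the separated molecules; unless something else is named they are given in electronic energy, in the gas phase, at ωB97M-V/def2-TZVP//B3LYP-D3(BJ)/def2-SVP. On those terms the saddle point stands at a barrier of 19.1 kcal/mol in electronic energy above the separated molecules at ωB97M-V/def2-TZVP//B3LYP-D3(BJ)/def2-SVP in the gas phase.

Walk with me through the kinds of energy. Zero-point energy is the vibrational energy that a molecule keeps even in its lowest vibrational state. With it included you get a barrier of 20.8 kcal/mol in electronic energy with zero-point energy above the separated molecules at ωB97M-V/def2-TZVP//B3LYP-D3(BJ)/def2-SVP in the gas phase. Next comes a barrier of 20.1 kcal/mol in enthalpy above the separated molecules at ωB97M-V/def2-TZVP//B3LYP-D3(BJ)/def2-SVP in the gas phase. What does free energy do? At the geometry's own level, going from electronic energy to free energy (harmonic, 1 atm) at B3LYP-D3(BJ)/def2-SVP in the gas phase raises the barrier, counted from the separated molecules, by 14.3 kcal/mol. The result is a barrier of 33.5 kcal/mol in free energy (harmonic, 1 atm) above the separated molecules at ωB97M-V/def2-TZVP//B3LYP-D3(BJ)/def2-SVP in the gas phase. Treat the low modes differently and you read a barrier of 34.4 kcal/mol in free energy (low modes after Grimme, 1 atm) above the separated molecules at ωB97M-V/def2-TZVP//B3LYP-D3(BJ)/def2-SVP in the gas phase.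

Keep the geometries and change the level. What do you find? The answer is that with the saddle point and the minima on both sides kept as optimised at B3LYP-D3(BJ)/def2-SVP, the barrier in electronic energy above the separated molecules in the gas phase comes to 12.5 kcal/mol at B3LYP-D3(BJ)/def2-SVP, 21.6 kcal/mol at B3LYP/6-31G(d), 16.3 kcal/mol at B3LYP-D3(BJ)/def2-TZVP, 13.7 kcal/mol at PBE0-D3(BJ)/def2-TZVP and 19.1 kcal/mol at ωB97M-V/def2-TZVP. Two of these steps are worth seeing as shifts. For one, set against B3LYP-D3(BJ)/def2-SVP, B3LYP/6-31G(d)//B3LYP-D3(BJ)/def2-SVP raises the barrier, counted from the separated molecules, by 9.1 kcal/mol, both in electronic energy in the gas phase. For the other, set against B3LYP-D3(BJ)/def2-SVP, B3LYP-D3(BJ)/def2-TZVP//B3LYP-D3(BJ)/def2-SVP raises the barrier, counted from the separated molecules, by 3.8 kcal/mol, both in electronic energy in the gas phase.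

And a surrounding medium? For acetonitrile, going from the gas phase to the SMD (solvation model based on density) continuum model of acetonitrile at B3LYP-D3(BJ)/def2-SVP, in electronic energy, moves the barrier, counted from the separated molecules, by 0.1 kcal/mol, which counts as about the same. For toluene, going from the gas phase to the SMD (solvation model based on density) continuum model of toluene at B3LYP-D3(BJ)/def2-SVP, in electronic energy, moves the barrier, counted from the separated molecules, by 0.3 kcal/mol, which counts as about the same.

One choice is still open, the standard state. Change it, keep the same treatment of low modes, and the same saddle point is quoted as a barrier of 32.5 kcal/mol in free energy (low modes after Grimme, 1 M) above the separated molecules at ωB97M-V/def2-TZVP//B3LYP-D3(BJ)/def2-SVP in the gas phase.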